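`C[B-:6](C)([CH2:2][CH:4]=[CH2:3])[NH+:1]=[CH2:9]`

Six atoms make the ring I have to watch: N1, B6, C2, C4, C3 and C9. The step as drawn is `C[B-:6](C)([CH2:2][CH:4]=[CH2:3])[NH+:1]=[CH2:9]>>C[B:6](C)[NH:1][CH2:9][CH2:3][CH:4]=[CH2:2]`. As drawn, from left to right, this step is a transfer of the allyl group from boron to the imine carbon within the adduct of an allylborane with an imine, over a ring of six, giving an aminoborane.

I read the left side now. B6 carries two methyl groups, the allyl carbon C2 and N1, and it bears the formal minus charge. N1 bears the formal plus charge and is double-bonded to C9. C2 is joined to C4, and C4 is double-bonded to the end carbon C3. On the right side the formal charges are gone. C9 is bonded to C3, and C2 has left boron and stands at the end of a new double bond.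

I commit to the bookkeeping. C2-B6 breaks. C3-C9 forms. C3-C4 drops to a single bond. C4-C2 rises to a double bond. N1-C9 drops to a single bond. The two methyl groups stay on boron.

What is open? How high is the saddle point between these two ends? From where do I count that height? What becomes of the number when the level changes on the same geometries? Where does the step end in energy?

I start with the shape. In the calculation, the six ring atoms at the saddle point form a boat: they lie roughly as in the boat form of cyclohexane, not as in its chair form.

Now I fix the terms for every energy to come: the level is ωB97M-V/def2-TZVP//B3LYP-D3(BJ)/def2-SVP in the gas phase and the energies are given in electronic energy, unless something else is named; a barrier is counted from the reactant at its lowest located minimum. The calculation gives the step a 13.7 kcal/mol barrier in electronic energy above the reactant at its lowest located minimum at ωB97M-V/def2-TZVP//B3LYP-D3(BJ)/def2-SVP in the gas phase.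

Next, the zero. The reactant end of the path is a minimum of its own, and I can count from there too. From that point, the step has a 10.8 kcal/mol barrier in electronic energy above the minimum at the reactant end of the path at ωB97M-V/def2-TZVP//B3LYP-D3(BJ)/def2-SVP in the gas phase. One saddle point now carries two numbers, each correct for its own zero.

I hold the geometries still and change only the method. With the saddle point and the minima on both sides kept as optimised at B3LYP-D3(BJ)/def2-SVP, the barrier in electronic energy above the reactant at its lowest located minimum in the gas phase comes to 9.3 kcal/mol at B3LYP-D3(BJ)/def2-SVP, 11.1 kcal/mol at B3LYP/6-31G(d), 13.3 kcal/mol at ωB97X-D/6-311+G(d,p), 13.3 kcal/mol at ωB97X-D/def2-TZVP and 13.7 kcal/mol at ωB97M-V/def2-TZVP.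

I take each shift against the geometry's own method, one at a time. Going from B3LYP-D3(BJ)/def2-SVP to B3LYP/6-31G(d)//B3LYP-D3(BJ)/def2-SVP, in electronic energy in the gas phase, raises the barrier, counted from the reactant at its lowest located minimum, by 1.8 kcal/mol. Going from B3LYP-D3(BJ)/def2-SVP to ωB97X-D/6-311+G(d,p)//B3LYP-D3(BJ)/def2-SVP, in electronic energy in the gas phase, raises the barrier, counted from the reactant at its lowest located minimum, by 4.0 kcal/mol. Going from B3LYP-D3(BJ)/def2-SVP to ωB97X-D/def2-TZVP//B3LYP-D3(BJ)/def2-SVP, in electronic energy in the gas phase, raises the barrier, counted from the reactant at its lowest located minimum, by 4.0 kcal/mol.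

Where does the step lead? It leads to the aminoborane `C=CCCNB(C)C`. I note a -34.9 kcal/mol reaction energy in electronic energy between the minima at the two ends of the path at B3LYP-D3(BJ)/def2-SVP in the gas phase. I end on a -35.0 kcal/mol reaction energy in electronic energy between the minima at the two ends of the path at ωB97M-V/def2-TZVP//B3LYP-D3(BJ)/def2-SVP in the gas phase.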